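Look at the reaction as drawn, and start with the groups at the reacting atoms: `C[C:7](=[O:1])[N-:3][N+:8]#[C:5]c1cccc(C#N)c1>>C[c:7]1[o:1][c:5](-c2cccc(C#N)c2)[n:8][n:3]1`. As drawn, from left to right, this step is a ring closure of an N-acyl nitrile imine to a 1,3,4-oxadiazole.

What do you have on the left? A single molecule with two formal charges. C7 is the carbonyl carbon of an acetyl group: it carries a methyl group, a double bond to O1 and a single bond to N3. N3 bears the negative charge, and its neighbour N8 bears the positive one. N8 is tied to C5 by a triple bond, and C5 carries a benzene ring with a cyano group meta to that attachment. What do you have on the right? A neutral five-membered ring of two carbons, two adjacent nitrogens and one oxygen, with the methyl group on one ring carbon and the cyano-bearing benzene ring on the other. Which bond is new? C5-O1 forms, and that closes the ring. Which bond is gone? None, as drawn. Three bonds do change their drawn order: C7-O1 drops to a single bond, N3-C7 rises to a double bond, and C5-N8, triple on the left, is a double bond in the ring.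

The geometries come from B3LYP-D3(BJ)/def2-SVP and stay the same at both levels; by reaction energy is meant the difference between the reactant and the product, each at its lowest located minimum; electronic energies in the gas phase are used throughout. At M06-2X/def2-TZVP this step's reaction energy is -40.5 kcal/mol; at ωB97M-V/def2-TZVP it is -44.0 kcal/mol; that is a shift of -3.5 kcal/mol. Within the class, over 134 counted steps, the shift has a median of -3.3 kcal/mol, eight of ten from -3.6 kcal/mol to -3.1 kcal/mol; this step, one of those counted, lies inside that span. With a further step of this class in hand, the class's rule gives its reaction energy at ωB97M-V/def2-TZVP as the one at M06-2X/def2-TZVP less 3.3 kcal/mol, give or take 0.3 kcal/mol, that span's farthest reach from its median; it is the shift's spread that the margin measures: how near either level comes to the true value is another matter. For this step the rule yields -40.5 kcal/mol less 3.3 kcal/mol, that is -43.8 kcal/mol, where ωB97M-V/def2-TZVP gives -44.0 kcal/mol; the difference, 0.2 kcal/mol, is inside the margin.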